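The bonds to be made and broken can be read from the labels of the reaction as drawn: `FC(F)(F)c1ccc(/[CH:3]=[CH:5]/[CH2:4][N:2]=[N+:8]=[N-:7])cc1>>FC(F)(F)c1ccc([C@@H:3]([N:7]=[N+:8]=[N-:2])[CH:5]=[CH2:4])cc1`.

The step drawn here, read from left to right, is a [3,3]-sigmatropic shift of an allylic azide (Winstein rearrangement).

Which bonds between heavy atoms are made and broken? N7-C3 forms, joining the terminal azide nitrogen N7 to the benzylic carbon C3. N2-C4 breaks, and the azide nitrogen N2 leaves the methylene carbon C4. One bond forms and one breaks.

What does the reactant look like at these atoms? C4 carries two hydrogens, N2 and C5. C5 bears one hydrogen and is joined by a trans double bond to C3. C3 bears one hydrogen and a six-membered aromatic ring, which has a trifluoromethyl group para to C3. The azide chain runs N2, N8, N7, with a formal positive charge on the central N8 and a formal negative charge on N7.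

What happens to the carbon chain between the two reacting ends? C4-C5 rises to a double bond, and C5-C3 drops to a single bond.

What does the product look like at these atoms? C4 is now the methylene end of a terminal vinyl group. C3 is a stereocentre, drawn as a single enantiomer, and carries hydrogen, the aromatic ring, C5 and N7. The azide chain now runs N7, N8, N2, and the formal negative charge stands on N2.

The zero of every barrier is the reactant at its lowest located minimum; every barrier here is an electronic energy at B3LYP-D3(BJ)/def2-SVP; every structure stays as optimised in the gas phase; a solvent model changes the energy alone.

The barrier of this step is 25.7 kcal/mol in the gas phase, 24.7 kcal/mol in a conductor-like polarizable continuum model of toluene, and the shift is -1.0 kcal/mol.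

With 140 steps of this class counted, the same change of medium shifts the barrier by -0.9 kcal/mol in the median, and by -1.4 kcal/mol to -0.4 kcal/mol in eight of ten; this step is one of the counted; it lies within that span.

Where a further step of this class comes in, take 0.9 kcal/mol off its barrier in the gas phase to estimate the one in the conductor-like model of toluene; the margin on that is 0.5 kcal/mol, the farthest that the span runs from its median; that margin is on the change of medium alone; the margin of this class is larger than half of its median shift (0.5 kcal/mol against 0.9 kcal/mol): in eight of ten counted steps the barrier shifts the same way, by -1.4 kcal/mol at one end and -0.4 kcal/mol at the other.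

With this step's own numbers the rule reads 25.7 kcal/mol less 0.9 kcal/mol, or 24.8 kcal/mol; the barrier computed in the conductor-like model of toluene is 24.7 kcal/mol, and that leaves 0.1 kcal/mol, inside the margin; had nothing been taken off, 1.0 kcal/mol would lie between the two.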